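`C[O:3][CH2:6][N:5]=[C:7](N)N`

Four atoms carry all the change at the saddle point: O3, C6, N5 and C7 form a ring of four there, and every bond that matters lies in it. The starting material is `C[O:3][CH2:6][N:5]=[C:7](N)N`. Its methoxy oxygen O3 is attached to the methylene carbon C6, C6 is attached to N5, and N5 is doubly bonded to C7, the carbon that also holds two amino groups. The product is `C[O:3][C:7](N)(N)[N:5]=[CH2:6]`. Here the methoxy group has moved across to the other side of the nitrogen. The bond C7-O3 forms and the bond C6-O3 breaks. Within the same step C7-N5 drops to a single bond, and C6-N5 rises to a double bond. In short, a methoxy group hops from one carbon to the carbon two atoms along, and the double bond moves over to make room for it.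

For someone who plans reactions, the questions are plain ones. How high is the climb to that four-membered saddle point? What does the product cost against the starting material? And how much does each answer move when the energy is taken again at another level, on structures left as they were found?

A convention is needed before any energy: the level is B3LYP-D3(BJ)/def2-SVP in the gas phase and the energies are given in electronic energy, unless something else is named; a barrier is counted from the minimum at the reactant end of the path. For the geometry's own level the calculation gives a barrier in electronic energy above the minimum at the reactant end of the path at B3LYP-D3(BJ)/def2-SVP in the gas phase that comes to 56.6 kcal/mol. Alongside that climb, it gives a 21.1 kcal/mol reaction energy in electronic energy between the minima at the two ends of the path at B3LYP-D3(BJ)/def2-SVP in the gas phase.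

Two other levels remain to be asked. The calculation gives a barrier in electronic energy above the minimum at the reactant end of the path at M06-2X/def2-TZVP//B3LYP-D3(BJ)/def2-SVP in the gas phase that comes to 64.2 kcal/mol. Set against the starting level, in electronic energy in the gas phase, the change from B3LYP-D3(BJ)/def2-SVP to M06-2X/def2-TZVP//B3LYP-D3(BJ)/def2-SVP raises the barrier, counted from the minimum at the reactant end of the path, by 7.5 kcal/mol. For the product end, the same level gives a 19.7 kcal/mol reaction energy in electronic energy between the minima at the two ends of the path at M06-2X/def2-TZVP//B3LYP-D3(BJ)/def2-SVP in the gas phase.

What does the third level make of the same step? The calculation gives a barrier in electronic energy above the minimum at the reactant end of the path at ωB97M-V/def2-TZVP//B3LYP-D3(BJ)/def2-SVP in the gas phase that comes to 60.1 kcal/mol. As for the shift, in electronic energy in the gas phase, the change from B3LYP-D3(BJ)/def2-SVP to ωB97M-V/def2-TZVP//B3LYP-D3(BJ)/def2-SVP raises the barrier, counted from the minimum at the reactant end of the path, by 3.5 kcal/mol. For the two ends of the path the calculation then gives an 18.5 kcal/mol reaction energy in electronic energy between the minima at the two ends of the path at ωB97M-V/def2-TZVP//B3LYP-D3(BJ)/def2-SVP in the gas phase.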